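How high is the barrier in `[cH:5]1[cH:9][n:8][n:2][cH:1][n:3]1.CN(C)/[CH:11]=[CH:4]/C=O>>CN(C)[C@H:11]1[C@@H:9]2[CH:5]=[N:3][C@@H:1]([N:2]=[N:8]2)[C@@H:4]1C=O`, and what does its transition state look like?

The forecaster pictured the six-membered ring as the four-atom component and the open-chain alkene as the two-atom component. The step drawn here, read from left to right, is a Diels-Alder reaction of an azine with an alkene. Partner A is `[cH:5]1[cH:9][n:8][n:2][cH:1][n:3]1`, which bears C1, N2, N3, C5, N8 and C9, and partner B is `CN(C)/[CH:11]=[CH:4]/C=O`, which bears C4 and C11.

Let us read the structures before going on. In the ring, C9 is bonded to C5 and N8, and C1 sits between N2 and N3. The dimethylamino group stands on C11 and the aldehyde group on C4. Two bonds form, C9-C11 and C1-C4. C11-C4 drops to a single bond, while N8-N2 and C5-N3 each rise to a double bond.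

The forecaster reasoned that the ring with its three nitrogens would serve as the acceptor. It mistakenly reasoned that the dimethylamino group would make C11 strongly nucleophilic (the nucleophilic end of an enamine is the far carbon, here C4), while the aldehyde on C4 should pull the opposite way. The forecaster concluded that the two bonds would form very unevenly. C9-C11 should be well advanced at the transition state, and C1-C4 should lag far behind. The forecaster argued that this pairing of partners should ease the step. It expected a cost as well, since a bicyclic adduct would have to be built from two flat, conjugated partners. The forecaster reasoned that the ease and the cost would both enter the barrier above the preformed complex. The forecaster judged that the transition state would be central overall, because one contact would be short and the other long.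

Now let us go to the saddle point itself, which the calculation locates with a single imaginary frequency of 348i cm-1. Start with the contact that joins the ring to the carbon bearing the amine. The optimised structure has C9-C11 measuring 2.45 Å at the transition state. The forecast of 2.05 Å for C9-C11 proved 0.40 Å too short. For comparison, the adduct has C9-C11 measuring 1.60 Å at the product end of the path.

The other contact joins the ring to the carbon bearing the aldehyde, and here the saddle point shows C1-C4 measuring 1.81 Å at the transition state. The forecast of 2.85 Å for C1-C4 proved 1.04 Å too long. The adduct in turn has C1-C4 measuring 1.56 Å at the product end of the path.

Lengths tell only part of the story, and bonding comes next. For that question, charges are IAO charges and bond orders are Wiberg bond orders in the IAO basis, at B3LYP-D3(BJ)/def2-SVP. The saddle point carries C9-C11 with a bond order of 0.23 at the transition state and C1-C4 with a bond order of 0.62. Inside the ring it has N8-N2 with a bond order of 1.63 and C5-N3 with a bond order of 1.63. C9-C11 has covered 25% of the way to its product bond order, and C1-C4 has covered 67% of the way to its product bond order. On average the two forming bonds stand at 46% of their change in bond order. The blind forecast that the transition state would be central holds: this is a central transition state. At the transition state, C1-C4 is further along than C9-C11, and along the path the bonds change in one stage. The motion across the saddle point tells a related story: C9-C11 makes up 37% of the stretching of the two forming bonds in the imaginary mode, and C1-C4 makes up 63% of the stretching of the two forming bonds in the imaginary mode.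

Charge moves between the molecules as well. Partner B has given up 0.34 e of charge at the transition state, and partner A has taken up 0.34 e of charge at the transition state. On the alkene carbon that bears the aldehyde, the calculation has a charge of -0.33 e on C4 at the reactant end of the path and then a charge of -0.22 e on C4 at the transition state.

Now we can come to the energy of reaching this structure. For everything that comes next, here the level is ωB97X-D/def2-SVP//B3LYP-D3(BJ)/def2-SVP in the gas phase, energies are told in free energy (harmonic, 1 atm) and a barrier is measured from the complex of the two partners, save where something else is named. Between the two ends of the path lies a 12.8 kcal/mol reaction energy in free energy (harmonic, 1 atm) between the minima at the two ends of the path at ωB97X-D/def2-SVP//B3LYP-D3(BJ)/def2-SVP in the gas phase. Now for the height you asked about. With the saddle point and the minima on both sides kept as optimised at B3LYP-D3(BJ)/def2-SVP, the barrier in free energy (harmonic, 1 atm) above the complex of the two partners in the gas phase comes to 33.2 kcal/mol at B3LYP-D3(BJ)/def2-SVP, 35.5 kcal/mol at B3LYP/6-31G(d), 35.2 kcal/mol at B3LYP-D3(BJ)/def2-TZVP, 33.7 kcal/mol at ωB97M-V/def2-TZVP and 33.9 kcal/mol at ωB97X-D/def2-SVP. The blind forecast of 19.0 kcal/mol for the barrier in free energy (harmonic, 1 atm) above the complex of the two partners at ωB97X-D/def2-SVP//B3LYP-D3(BJ)/def2-SVP in the gas phase proved 14.9 kcal/mol too low.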